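Student: If a paper quotes one barrier for this cycloaddition, how far does that number depend on the level it was taken at?

Tutor: Start with the two molecules as drawn. The diene is `Br[c:8]1o[cH:9][cH:3][cH:2]1`, a five-membered ring with one oxygen atom in it. That oxygen is bonded to both C8 and C9. C8 also bears the bromine atom, while C9 carries a hydrogen atom. The partner is `C/[CH:5]=[CH:4]/C=O`. Its double bond is C5-C4, with a methyl group on C5 and the aldehyde group on C4.

Now read the product, `C[C@@H:5]1[C@:8]2(Br)O[C@@H:9]([CH:3]=[CH:2]2)[C@H:4]1C=O`. Two bonds form, C8-C5 and C9-C4. C8-C2 drops to a single bond, C3-C9 drops to a single bond, and C5-C4 drops to a single bond, whereas C2-C3 rises to a double bond. The methyl-bearing carbon thus ends up next to the bromine-bearing carbon, and the oxygen atom becomes a bridge between C8 and C9. At the saddle point the reacting atoms form a ring of six atoms, and its shape is endo, with the aldehyde partner s-cis.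

The saddle point and the minima on both sides were optimised at B3LYP-D3(BJ)/def2-SVP; every other level is a single point on those geometries. For the energies a convention is needed: the level is B3LYP-D3(BJ)/def2-SVP in the gas phase and the energies are given in electronic energy, unless something else is named; a barrier is counted from the separated molecules.

What does the dispersion term do to the barrier? What does going to each of the other two levels do to it? And how high is the barrier at each level?

Take the dispersion term to begin with: at B3LYP-D3(BJ)/def2-SVP, in electronic energy, the D3(BJ) dispersion term lowers the barrier, counted from the separated molecules, by 10.7 kcal/mol. Next, keeping the basis set, in electronic energy in the gas phase, the change from B3LYP-D3(BJ)/def2-SVP to PBE0-D3(BJ)/def2-SVP//B3LYP-D3(BJ)/def2-SVP lowers the barrier, counted from the separated molecules, by 3.0 kcal/mol. For the remaining level, in electronic energy in the gas phase, the change from B3LYP-D3(BJ)/def2-SVP to PBE0-D3(BJ)/def2-TZVP//B3LYP-D3(BJ)/def2-SVP moves the barrier, counted from the separated molecules, by 0.7 kcal/mol, which counts as about the same.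

Now the barriers themselves. The starting point of all three shifts is a 17.0 kcal/mol barrier in electronic energy above the separated molecules at B3LYP-D3(BJ)/def2-SVP in the gas phase. With the dispersion term left out, the calculation finds a 27.7 kcal/mol barrier in electronic energy above the separated molecules at B3LYP/def2-SVP//B3LYP-D3(BJ)/def2-SVP in the gas phase. The next single point yields a 14.0 kcal/mol barrier in electronic energy above the separated molecules at PBE0-D3(BJ)/def2-SVP//B3LYP-D3(BJ)/def2-SVP in the gas phase. The final single point comes out as a 17.7 kcal/mol barrier in electronic energy above the separated molecules at PBE0-D3(BJ)/def2-TZVP//B3LYP-D3(BJ)/def2-SVP in the gas phase.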